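In the step `O=C1CS[C@@H:2](c2c(Cl)cccc2Cl)N1Cc1ccco1.O=C1c2ccccc2C(=O)[N:3]1[O:5]>>O=C1CS[C:2](c2c(Cl)cccc2Cl)N1Cc1ccco1.O=C1c2ccccc2C(=O)[N:3]1[OH:5]`, H2-O5 forms and C2-H2 breaks. This is a hydrogen atom transfer to the phthalimide N-oxyl radical. H2 is the one atom that changes partners: in the reactants it is bonded to C2, and in the products to O5. What surrounds C2 in the substrate? This atom belongs to a five-membered ring, where it lies between the ring sulfur and the ring nitrogen. Outside the ring it bears a dichlorophenyl group whose two chlorine atoms stand on the positions next to the carbon bonded to C2. The ring nitrogen carries a furylmethyl group and is bonded to the ring carbonyl carbon. In the product, C2 is drawn with three bonds and an unpaired electron. In the phthalimide oxyl, O5 has one bond, to N3, and N3 lies between the two carbonyl carbons of a five-membered ring fused to a benzene ring.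

How long are the two reacting bonds at the transition state? What happens to N3-O5, which is drawn as a single bond on both sides and holds the atom that takes up H2? How large is the barrier, and where does the step finish?

The optimised structures have C2-H2 of length 1.09 Å in the path's first minimum and H2-O5 at 0.97 Å at the path's end. The transition state between these two pictures shows 1.26 Å for H2-O5 and 1.31 Å for C2-H2 at the saddle point. For N3-O5 the calculation returns N3-O5 at 1.25 Å at the start of the path, N3-O5 at 1.32 Å at the saddle and N3-O5 at 1.36 Å at the product end.

Now to the height of the step. For the energies, barriers are counted from the partners' complex, in gas-phase free energy (298 K and 1 atm, Grimme's treatment of low modes). OrbMol v2 (a neural network potential) supplied the coordinates and energies. The potential mimics ωB97M-V with def2-TZVPD. A small network taught on like steps at the potential's target DFT level adjusted the electronic energies and left the geometries unchanged. Moving H2 from C2 to O5 requires a barrier of 19.1 kcal/mol. The step closes with an energy of reaction of 2.3 kcal/mol between the path's two minima, the products staying together as one complex. Only one starting conformer and arrangement of the partners was followed. The thermal terms were taken from the uncorrected potential.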